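I open with the bonds in `FC(F)(F)[C:9](=[CH2:3])[N-:7][N+:1]#[C:6]C1CCCC1>>FC(F)(F)[C:9]1=[N:7][N:1]=[C:6](C2CCCC2)[CH2:3]1`: C6-C3 has to be made, and no bond has to break. Now the drawn orders, one at a time. C9-C3 is a double bond in the reactant, and it drops to a single bond. N7-C9 is a single bond in the reactant, and it rises to a double bond. C6-N1 is drawn triple on the left and double on the right. N7-N1 is drawn single on both sides.

Next, what each atom carries. N7 bears the negative charge and N1 the positive one. Both nitrogens are neutral as drawn in the product. C9 carries the trifluoromethyl group. C3 is a methylene end, with two hydrogens on both sides of the arrow. C6 carries the cyclopentyl ring. The chain runs C3, C9, N7, N1, C6. C3 and C6 are its two ends, so a ring closes when they join. The ring that closes has five members, three carbons and two nitrogens. I commit to that reading and name the step.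

As drawn, from left to right, this step is a 1,5-electrocyclisation of an N-vinyl nitrile imine.

Now I follow the path, one place at a time. Here the level is B3LYP-D3(BJ)/def2-SVP in the gas phase, energies are told in electronic energy and a barrier is measured from the minimum at the reactant end of the path, save where something else is named. Bond orders are Wiberg bond orders in the IAO basis and charges are IAO charges. The bond to watch is C6-C3. 1% into the stretch of the path in which the bonds change, the electronic energy at B3LYP-D3(BJ)/def2-SVP in the gas phase stands at 15.3 kcal/mol above the minimum at the reactant end of the path; C6-C3 is 2.67 Å long (bond order 0.14).

I stay with C6 and C3. Where does the transition state lie? 31% of the stretch of the path in which the bonds change lies before the transition state. How long is C6-C3 at that place? 31% into the stretch of the path in which the bonds change, the electronic energy at B3LYP-D3(BJ)/def2-SVP in the gas phase stands at 20.2 kcal/mol above the minimum at the reactant end of the path; C6-C3 is 2.38 Å long (bond order 0.33).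

How high is the climb? The calculation gives a barrier that comes to 20.2 kcal/mol in electronic energy above the minimum at the reactant end of the path at B3LYP-D3(BJ)/def2-SVP in the gas phase. Beside it stands a barrier that comes to 17.0 kcal/mol in electronic energy above the minimum at the reactant end of the path at ωB97M-V/def2-TZVP//B3LYP-D3(BJ)/def2-SVP in the gas phase.

Is this transition state early or late? Judged by how far the bond change has come at the transition state, 26% (under 40% early, over 60% late), the transition state is early; the per cent of the stretch says where it lies on the way, which is another measure. The path runs in one stage.

Where does C6-C3 reach the middle of its change? C6-C3 has made half of its change by 49% of the stretch of the path in which the bonds change.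

I look at C6-C3 once more. 95% into the stretch of the path in which the bonds change, the electronic energy at B3LYP-D3(BJ)/def2-SVP in the gas phase stands at 19.3 kcal/mol below the minimum at the reactant end of the path; C6-C3 is 1.69 Å long (bond order 0.94).

The point at 95% of that stretch is not the path's end: its energy stands 15.3 kcal/mol above the minimum at the product end of the path. The step as drawn comes with a reaction energy of -34.6 kcal/mol in electronic energy between the minima at the two ends of the path at B3LYP-D3(BJ)/def2-SVP in the gas phase. This step's reaction energy is better taken from ωB97M-V/def2-TZVP, which on the same geometries gives -45.1 kcal/mol.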